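The bonds to be made and broken are read off the labelled reaction `O=C(c1ccc([C:4]#[N+:3][S-:5])cc1)C(F)(F)F.Br[C:7]#[CH:8]>>O=C(c1ccc(-[c:4]2[n:3][s:5][c:7](Br)[cH:8]2)cc1)C(F)(F)F`. The step drawn here, read from left to right, is a 1,3-dipolar cycloaddition of a nitrile sulfide to an alkyne. Two bonds have to be made, C4-C8 and S5-C7, and no bond of either reactant breaks. Two other bonds are drawn as triple bonds in the reactants, C4-N3 in the nitrile sulfide and C8-C7 in the alkyne, and each stands in the product as an aromatic bond of the new ring.

The nitrile sulfide `O=C(c1ccc([C:4]#[N+:3][S-:5])cc1)C(F)(F)F` contains a chain of three atoms, C4, N3 and S5, with a formal positive charge on N3 and a formal negative charge on S5. S5 is the open end of this chain, bonded to N3 alone. C4 carries a benzene ring as its one substituent, and para to C4 on that ring stands a trifluoroacetyl group, a ketone carbonyl whose carbon bears a trifluoromethyl group. This group has no part in the bond changes as drawn.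

The alkyne `[CH:8]#[C:7]Br` is bromoacetylene: C7 bears the bromine and C8 the hydrogen. Its two ends differ, and as drawn C8 is the end that meets C4, while C7 is the end that meets S5.

The product `O=C(c1ccc(-[c:4]2[cH:8][c:7](Br)[s:5][n:3]2)cc1)C(F)(F)F` is an isothiazole. Its new five-membered ring runs through C4, N3, S5, C7 and C8 and keeps the nitrogen-sulfur bond of the nitrile sulfide. C4 now bears the benzene ring, C7 the bromine and C8 the hydrogen, and the formal charges are gone.

On geometries from B3LYP-D3(BJ)/def2-SVP throughout: electronic energies in the gas phase, with barriers from the separated molecules. This step's barrier is 15.0 kcal/mol at B3LYP/def2-SVP and 8.1 kcal/mol at B3LYP-D3(BJ)/def2-SVP: it moves by -6.9 kcal/mol. Eight of ten of the 298 steps of its class computed alike show a move between -10.0 kcal/mol and -6.1 kcal/mol, with a median of -8.1 kcal/mol: this step lies inside that span. For a next step of this class computed alike: add the class's median to the barrier at B3LYP/def2-SVP and allow for 2.0 kcal/mol: so near the sum came to the barrier at B3LYP-D3(BJ)/def2-SVP in eight of ten or more of these steps. For this step the sum is 6.9 kcal/mol and the barrier at B3LYP-D3(BJ)/def2-SVP 8.1 kcal/mol: 1.2 kcal/mol apart, within the allowance.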